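`C[C:7](=[S:2])[O:9][c:1]1ccccc1C(=O)C(F)(F)F`

At the saddle point, how much bond does C1 have to sulfur and how much to oxygen? Let us put the step on the board: `C[C:7](=[S:2])[O:9][c:1]1ccccc1C(=O)C(F)(F)F>>C[C:7]([S:2][c:1]1ccccc1C(=O)C(F)(F)F)=[O:9]`.

As drawn, from left to right, this step is a 1,3 shift of an aryl group from oxygen to sulfur in O-aryl thiono compounds.

On the left, C7 carries a methyl group, a double bond to S2 and a single bond to O9, and O9 joins the ring at C1. The ring carbon next to C1 bears a carbonyl group, and that carbonyl carbon bears a trifluoromethyl group. On the right, S2 is bonded to C1 and O9 is doubly bonded to C7. So C1-S2 forms and C1-O9 breaks, while O9-C7 rises to a double bond and C7-S2 drops to a single bond.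

How long are the two bonds at C1 at the saddle point? The optimised structure has C1-S2 at 2.15 Å and C1-O9 at 1.77 Å at the transition state. For scale, we set beside these C1-O9 at 1.38 Å at the reactant end of the path and C1-S2 at 1.78 Å at the product end of the path.

To talk about bonding we fix our terms: the bond orders are of Wiberg's kind, in the IAO basis and the charges are IAO charges, at B3LYP-D3(BJ)/def2-SVP. In the calculation, the ring carbon carries a bond order of 0.64 for C1-S2 at the transition state and a bond order of 0.51 for C1-O9. How far has each bond come? C1-S2 has made 62% of its change in bond order, and C1-O9 has made 48% of its change in bond order. And the two bonds at the other carbon? Around it we find a bond order of 1.46 for O9-C7 and a bond order of 1.37 for C7-S2.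

Where does all this place the saddle point between the two ends? The transition state is central, and the path has a single stage. The two forming and breaking bonds have made 55% of their change in bond order on average at the transition state, with a synchronicity of 0.88 at the transition state.

What happens to the charge on the two atoms that trade places at the ring carbon? For the sulfur we set S2 with a charge of -0.14 e at the reactant end of the path beside S2 with a charge of 0.07 e at the transition state. For the oxygen the pair is O9 with a charge of -0.28 e at the reactant end of the path and O9 with a charge of -0.32 e at the transition state.

How high is the climb, and where does the step end? We need one convention here: unless the sentence names something else, read every energy as free energy (harmonic, 1 atm) at ωB97M-V/def2-TZVP on geometries from B3LYP-D3(BJ)/def2-SVP in the gas phase and every barrier as measured from the reactant at its lowest located minimum. The calculation gives a barrier of 36.6 kcal/mol in free energy (harmonic, 1 atm) above the reactant at its lowest located minimum at ωB97M-V/def2-TZVP//B3LYP-D3(BJ)/def2-SVP in the gas phase. For the step from end to end, the computed result is a -11.7 kcal/mol reaction energy in free energy (harmonic, 1 atm) between the reactant and the product, each at its lowest located minimum at ωB97M-V/def2-TZVP//B3LYP-D3(BJ)/def2-SVP in the gas phase.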